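Take nothing here on trust, and start at the reactant end of the path, with every bond still as drawn: `C=C/[CH:2]=[N+:1](/C)[O-:3].C[C:4](C(=O)C(F)(F)F)=[CH2:8]>>C=C[C@@H:2]1[N:1](C)[O:3][C@:4](C)(C(=O)C(F)(F)F)[CH2:8]1`. The step drawn here, read from left to right, is a 1,3-dipolar cycloaddition of a nitrone to an alkene.

What do the drawings themselves show? In the left-hand molecule C2 is doubly bonded to N1 and carries a vinyl group. N1 carries a methyl group and O3, with the formal positive charge on N1 and the formal negative charge on O3. In the right-hand molecule C4 is doubly bonded to the methylene carbon C8 and carries a methyl group and a trifluoroacetyl group. The drawn product holds a five-membered ring. Going round it, the atoms are N1, O3, C4, C8 and C2. C2-C8 and O3-C4 are the two bonds that form. C2-N1 drops to a single bond, and so does C8-C4.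

That leaves three matters open. Where does the transition state lie? How high does it stand? Do C2-C8 and O3-C4 change together, or one after the other?

A sceptic wants the terms of any number stated at the outset: the setting, unless another is named: electronic energy, B3LYP-D3(BJ)/def2-SVP, the gas phase, with a barrier measured from the complex of the two partners. Likewise, bond orders are Wiberg bond orders in the IAO basis.

Look at C2 and C8, and at O3 and C4: what separates each pair? 3% of the way along the stretch of the path in which the bonds change, the electronic energy at B3LYP-D3(BJ)/def2-SVP in the gas phase lies 7.2 kcal/mol above the complex of the two partners; C2-C8 measures 2.66 Å (bond order 0.07), O3-C4 measures 2.57 Å (0.05).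

Where on the stretch does the transition state stand? The transition state is reached at 47% of the stretch of the path in which the bonds change. And by bond order? The two forming bonds have made 42% of their change in bond order at the transition state, on average: by that measure (under 40% early, over 60% late) it is central; where it lies on the way, in per cent of the stretch, is another measure. How high is that point? The calculation arrives at a barrier that comes to 19.3 kcal/mol above the complex of the two partners, in electronic energy at B3LYP-D3(BJ)/def2-SVP in the gas phase. Beside it stands a barrier that comes to 21.6 kcal/mol above the complex of the two partners, in electronic energy at ωB97M-V/def2-TZVP//B3LYP-D3(BJ)/def2-SVP in the gas phase. The optimised transition state is exo, with the trifluoroacetyl carbonyl group s-cis to the reacting C8-C4 double bond.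

The path runs in one stage. Within that stage, together or one after the other? Along the path C2-C8 changes before O3-C4. By what margin along the stretch? C2-C8 reaches half of its change at 45% of the stretch of the path in which the bonds change, and O3-C4 reaches half of its change at 66% of that stretch. Which of the two has come further at the transition state itself? C2-C8 is further along than O3-C4 at the transition state.

Past the transition state, what has become of C2-C8 and O3-C4? 76% of the way along the stretch of the path in which the bonds change, the electronic energy at B3LYP-D3(BJ)/def2-SVP in the gas phase lies 10.6 kcal/mol above the complex of the two partners; C2-C8 measures 1.63 Å (bond order 0.88), O3-C4 measures 1.95 Å (0.56). At 76% of that stretch the path is not yet at its end: the energy there lies 16.2 kcal/mol above the minimum at the product end of the path. The calculation's balance comes to a -5.6 kcal/mol reaction energy between the minima at the two ends of the path, in electronic energy at B3LYP-D3(BJ)/def2-SVP in the gas phase. On the same geometries the more reliable ωB97M-V/def2-TZVP gives this step a reaction energy of -15.9 kcal/mol.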